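Which bonds have to be made and which broken in `CC(=O)[CH:6]=[N+:7]=[N-:4].CS(=O)(=O)/[CH:9]=[CH:1]/C>>CC(=O)[C@@H:6]1[N:7]=[N:4][C@H:1](C)[C@H:9]1S(C)(=O)=O`?

As drawn, from left to right, this step is a 1,3-dipolar cycloaddition of a diazo compound to an alkene.

Two bonds form, C6-C9 and N4-C1, and no bond breaks. C6-N7 drops to a single bond, and C9-C1 drops to a single bond. N7-N4 is drawn as a double bond on both sides of the arrow.

What is the diazo compound? Its reacting part is a chain of three atoms, C6, N7 and N4, with N7 in the middle. N7 carries a formal positive charge and N4, at the end of the chain, a formal negative charge. C6 bears one hydrogen and an acetyl group, joined to C6 through its carbonyl carbon.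

What is the alkene? Its double bond runs between C9 and C1. C9 bears one hydrogen and a methylsulfonyl group, joined to C9 through sulfur. C1 bears one hydrogen and a methyl group. The methylsulfonyl and methyl groups are drawn trans across the double bond.

Which ends of the two molecules are joined? C6, the carbon end of the diazo chain, is joined to C9, the alkene carbon that bears sulfur. N4, the nitrogen end, is joined to C1, the alkene carbon that bears the methyl group.

What is new in the product? The two new bonds close a five-membered ring of C6, N7, N4, C1 and C9. The formal charges on N7 and N4 are gone. The ring carbons C6, C9 and C1 are stereocentres as drawn, with the acetyl group on C6, the methylsulfonyl group on C9 and the methyl group on C1.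

Barriers from the separated molecules, in electronic energy, in the gas phase, on geometries optimised at B3LYP-D3(BJ)/def2-SVP. -1.7 kcal/mol: by so much this step's barrier moves from M06-2X/def2-TZVP, 15.3 kcal/mol, to ωB97M-V/def2-TZVP, 13.6 kcal/mol. That move has a median of -1.5 kcal/mol in its class (633 steps computed alike) and runs from -2.0 kcal/mol to -0.9 kcal/mol in eight of ten: this step lies inside that span. A next step of this class computed alike: its barrier at M06-2X/def2-TZVP plus the class's median, give or take 0.6 kcal/mol, is what to expect at ωB97M-V/def2-TZVP: it held in eight of ten or more of these steps. On this step itself 15.3 kcal/mol with the median added gives 13.8 kcal/mol, 0.2 kcal/mol from the 13.6 kcal/mol at ωB97M-V/def2-TZVP: within that allowance.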